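What has to change in `CN(C)C(=O)[C:2]#[N+:6][N-:8]C.CN(C)[C:7]#[N:5]>>CN(C)C(=O)[c:2]1[n:6][n:8](C)[c:7](N(C)C)[n:5]1`? Two bonds form, C2-N5 and N8-C7, and nothing in the drawing breaks. C2-N6 and N5-C7, each drawn triple on the left, stand as ring bonds on the right. The ring of the product holds five atoms: C2, N6, N8, C7 and N5. C2 carries the dimethylamide group, C7 the dimethylamino group and N8 a methyl group.

The step drawn here, read from left to right, is a 1,3-dipolar cycloaddition of a nitrile imine to a cyano group.

What can a barrier for this step mean before its level is named? The saddle point and the minima on both sides were optimised at B3LYP-D3(BJ)/def2-SVP, and every other level that comes up is a single point on those geometries. At the saddle point the reacting atoms form a ring of five atoms. Two things have to be known. How high is the barrier at the level of the geometry? And how far does that number differ at each other level?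

Energies are given in electronic energy at B3LYP-D3(BJ)/def2-SVP in the gas phase and a barrier is counted from the separated molecules, unless something else is named. The calculation arrives at a 6.2 kcal/mol barrier at B3LYP-D3(BJ)/def2-SVP in the gas phase, in electronic energy, above the separated molecules. For the whole step it has a reaction energy of -81.0 kcal/mol at B3LYP-D3(BJ)/def2-SVP in the gas phase, in electronic energy, between the separate, relaxed molecules of the two sides.

What happens if the basis set stays and the functional is exchanged? The level to ask is PBE0-D3(BJ)/def2-SVP. It returns a 5.8 kcal/mol barrier at PBE0-D3(BJ)/def2-SVP//B3LYP-D3(BJ)/def2-SVP in the gas phase, in electronic energy, above the separated molecules. The whole step comes to a reaction energy of -91.9 kcal/mol at PBE0-D3(BJ)/def2-SVP//B3LYP-D3(BJ)/def2-SVP in the gas phase, in electronic energy, between the separate, relaxed molecules of the two sides. Set against the starting figure, going from B3LYP-D3(BJ)/def2-SVP to PBE0-D3(BJ)/def2-SVP//B3LYP-D3(BJ)/def2-SVP, in electronic energy in the gas phase, moves the barrier, counted from the separated molecules, by 0.4 kcal/mol: the two values count as about the same.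

Now the basis set: what does PBE0-D3(BJ)/def2-TZVP say of the same saddle point? This single point yields a 9.3 kcal/mol barrier at PBE0-D3(BJ)/def2-TZVP//B3LYP-D3(BJ)/def2-SVP in the gas phase, in electronic energy, above the separated molecules. Its figure for the whole step is a reaction energy of -84.2 kcal/mol at PBE0-D3(BJ)/def2-TZVP//B3LYP-D3(BJ)/def2-SVP in the gas phase, in electronic energy, between the separate, relaxed molecules of the two sides. The comparison has to be made explicitly: going from B3LYP-D3(BJ)/def2-SVP to PBE0-D3(BJ)/def2-TZVP//B3LYP-D3(BJ)/def2-SVP, in electronic energy in the gas phase, raises the barrier, counted from the separated molecules, by 3.1 kcal/mol.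

Two levels remain, and each must be asked the same questions. The first of them is M06-2X/6-311+G(d,p), with a 10.9 kcal/mol barrier at M06-2X/6-311+G(d,p)//B3LYP-D3(BJ)/def2-SVP in the gas phase, in electronic energy, above the separated molecules. For the whole step there stands a reaction energy of -83.1 kcal/mol at M06-2X/6-311+G(d,p)//B3LYP-D3(BJ)/def2-SVP in the gas phase, in electronic energy, between the separate, relaxed molecules of the two sides. Against the level of the geometry, going from B3LYP-D3(BJ)/def2-SVP to M06-2X/6-311+G(d,p)//B3LYP-D3(BJ)/def2-SVP, in electronic energy in the gas phase, raises the barrier, counted from the separated molecules, by 4.7 kcal/mol.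

And the remaining one, ωB97X-D/def2-TZVP? Here the saddle point carries a 13.3 kcal/mol barrier at ωB97X-D/def2-TZVP//B3LYP-D3(BJ)/def2-SVP in the gas phase, in electronic energy, above the separated molecules. The whole step has a reaction energy of -82.2 kcal/mol at ωB97X-D/def2-TZVP//B3LYP-D3(BJ)/def2-SVP in the gas phase, in electronic energy, between the separate, relaxed molecules of the two sides. The last comparison reads in the same way: going from B3LYP-D3(BJ)/def2-SVP to ωB97X-D/def2-TZVP//B3LYP-D3(BJ)/def2-SVP, in electronic energy in the gas phase, raises the barrier, counted from the separated molecules, by 7.1 kcal/mol.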